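Every bond stays in place across this step, and the end drawing is the start drawing. The step, each time, is the passage of two joined aromatic rings through one plane. Here are `c1c2[c:4](ccc1)[c:2](-[n:7]1[cH:3]cc3ccc[cH:1][c:6]31)[n:5]c(N1CCNCC1)n2`, case A, turning about N7-C2, and `[c:12]1([c:10]2c(c(n[n:13]1)Nc1ccc(Cl)c(c1)C(F)(F)F)ccc[cH:8]2)-[c:11]1[cH:14]ccc2cnc[cH:15][c:16]21`, case B, turning about C11-C12. Alike at the moving part: each axis joins a pair of fused ring systems, and on one side each has a six-membered ring holding two nitrogens. Different at the moving part: in case A the axis leaves from N7, a nitrogen inside a five-membered ring, while in case B it leaves from C11, a carbon inside a six-membered ring fused to a second ring that carries one nitrogen. The molecules differ in more than the groups beside the axis. Case A has a saturated six-membered ring with two nitrogens attached to its diazine ring, and case B has an amine nitrogen there, leading to a benzene ring with chlorine and trifluoromethyl groups. The origin of both energies and geometries is OrbMol v2 (a neural network potential).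

Take case A first, beginning with the ring carbon that carries H1, which sits beside C6 on the benzene ring. Of the four atoms beside the axis of case A, C6 belongs to a fused ring, C3 bears a hydrogen, C4 belongs to a fused ring and N5 is bare. Going through the plane brings C6 of case A past N5 and C3 past C4. In the starting form the twist of one ring against the other of case A is about 40°, at the top of the barrier 11°, in the final form about 40°. Where C6 of case A passes N5, the nearest approach is H1···N5 at 2.27 Å. Barriers count from the starting form, in gas-phase electronic energy. The step takes a climb of 8.2 kcal/mol to the saddle point for case A. Each barrier comes from one starting conformer only. End minus start of case A comes to 0.1 kcal/mol, and the two count as level. The potential mimics ωB97M-V with def2-TZVPD.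

Now case B, where H15 hangs on the ring carbon beside C16 and H8 on the benzene carbon beside C10. Around C11-C12 of case B, C14 bears a hydrogen, C16 belongs to a fused ring, N13 is bare and C10 belongs to a fused ring. At the top of the barrier C16 of case B faces N13 and C14 faces C10. At the top of the barrier the twist about C11-C12 of case B comes to 11°; it is about 65° in the starting form and about 65° in the final form. The dihedral angle C16-C11-C12-C10 of case B is 167° at the top of the barrier. On the edge where C16 of case B faces N13, the closest contact at the top of the barrier is H15···N13 at 2.10 Å. At the top of the barrier, where C14 of case B meets C10, H14···H8 is down to 1.61 Å. C11-C12 of case B moves from 1.49 Å through 1.51 Å at the top of the barrier to 1.49 Å. The angle C14-C11-C12 of case B goes from 120° in the starting form to 121° at the top of the barrier and to 120° in the final form. The energy count gives a barrier of 15.9 kcal/mol for case B. End minus start of case B comes to 0.1 kcal/mol, and the two count as level. Each molecule has a single located saddle point here, and more may exist. Now put the pair side by side. From case A to case B the barrier goes up by 7.7 kcal/mol.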